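In the pyridine `c1cc(C2CC2)c[n:7]c1`, the six-membered ring holds one nitrogen, N7, which carries no substituent, and the two ring carbons bonded to N7 each bear a hydrogen. The cyclopropyl group, a three-membered carbon ring, stands on the ring carbon one atom beyond one of those neighbours. In the peracid `C[C:6](=[O:4])[O:2][OH:5]`, C6 bears a methyl group, a doubly bonded O4 and a singly bonded O2; O2 is joined to O5, and O5 carries H5. As drawn, from left to right, this step is an oxidation of a pyridine at nitrogen to its N-oxide by a peracid. N7-O5 forms and O5-O2 breaks. O5-H5 breaks and H5-O4 forms. C6-O4 drops to a single bond, and O2-C6 rises to a double bond. In `c1cc(C2CC2)c[n+:7]([O-:5])c1`, N7 bears a formal positive charge and O5, now attached to N7 alone, a formal negative charge. In `C[C:6]([OH:4])=[O:2]`, a carboxylic acid, O4 bears the former H5 and O2 is the carbonyl oxygen. Gas phase, electronic energies, barriers from the separated molecules; the geometries come from B3LYP-D3(BJ)/def2-SVP. 14.5 kcal/mol at B3LYP/def2-SVP, 11.5 kcal/mol at B3LYP-D3(BJ)/def2-SVP: this step's barrier moves by -3.0 kcal/mol between the two. Among the 58 steps of its class computed alike the median move is -2.9 kcal/mol; between -5.2 kcal/mol and -2.7 kcal/mol lie eight of ten: this step lies inside that span. Take what B3LYP/def2-SVP gives for the barrier of a next step computed alike, add the class's median, and the result estimates the B3LYP-D3(BJ)/def2-SVP barrier within an allowance of 2.3 kcal/mol: in eight of ten cases or more a counted step stayed within the allowance. Before anything is added, this step's two barriers stand 3.0 kcal/mol apart; once the median is added the distance is 0.1 kcal/mol (the sum: 11.6 kcal/mol): within the allowance. This step is itself among the 58 steps counted.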